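Bonds to make and break, read off `CC(C)(C)OC(=O)[CH:8]=[N+:6]=[N-:4].N#C[C:1]#[C:9]C#N>>CC(C)(C)OC(=O)[C@H:8]1[N:6]=[N:4][C:9](C#N)=[C:1]1C#N`: C8-C1 and N4-C9 are the two to make, and no atom pair comes apart outright.

As drawn, from left to right, this step is a 1,3-dipolar cycloaddition of a diazo compound to an alkyne.

The diazo compound is tert-butyl diazoacetate, `CC(C)(C)OC(=O)[CH:8]=[N+:6]=[N-:4]`. Its three reacting atoms run C8, N6, N4 along a chain. C8 carries one hydrogen and the ester group: the carbonyl carbon is joined directly to C8, and the ester's single-bonded oxygen bears the tert-butyl group. N6, in the middle, has the formal positive charge. N4, at the end, has the formal negative charge and bears nothing else. C8-N6 and N6-N4 are both drawn as double bonds.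

The alkyne is dicyanoacetylene, `N#C[C:1]#[C:9]C#N`, a chain of four carbons capped by a nitrogen at each end. C1 and C9 are the two carbons of the central triple bond, and each bears one cyano group. No bond inside the cyano groups or the ester group is among the changes.

C8-C1 forms between the carbon end of the diazo chain and one alkyne carbon. N4-C9 forms between the nitrogen end and the other alkyne carbon. C8-N6 drops to a single bond. C1-C9 drops to a double bond. The drawing has a double bond between N6 and N4 on both sides of the arrow.

The product is a ring of five atoms, running C8, C1, C9, N4, N6, with no formal charges. C8 now has four single bonds, to its hydrogen, the ester group, N6 and C1, and is drawn as a stereocentre. C1 and C9 each bear a cyano group on the ring's carbon-carbon double bond.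

In this class two molecules meet at the saddle point; level, geometries and harmonic frequencies: B3LYP-D3(BJ)/def2-SVP, gas phase; both barriers count from the separated molecules. Added here is the change in zero-point energy, the energy that a molecule's vibrations keep even at absolute zero. A correction of +0.7 kcal/mol leads from 8.8 kcal/mol in electronic energy to 9.5 kcal/mol with zero-point energy. 227 reactions of the class are counted: their median correction is +0.8 kcal/mol, and four of five run from +0.5 kcal/mol to +1.2 kcal/mol. Adding 0.8 kcal/mol to the electronic barrier of each of these reactions gave the one with zero-point energy to within 0.4 kcal/mol in at least four cases in five: the margin to keep. Here: 9.6 kcal/mol by the sum, 9.5 kcal/mol by the calculation: 0.1 kcal/mol apart, inside the margin.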